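`C[S@+:3]([CH2:9][C:7](Oc1ccccc1)=[CH2:8])[CH2-:2]`

Bonds to make and break: C8-C2 has to form and C9-S3 has to break, read straight off the drawing `C[S@+:3]([CH2:9][C:7](Oc1ccccc1)=[CH2:8])[CH2-:2]>>C[S:3][CH2:2][CH2:8][C:7](Oc1ccccc1)=[CH2:9]`. As drawn, from left to right, this step is a [2,3]-sigmatropic rearrangement of an allylic sulfonium or ammonium ylide. On the left stands the ylide. S3 carries the formal positive charge, and C2, a methylene carbon bonded to S3, carries the formal negative charge. S3 has three carbon neighbours: a methyl group, C2 and C9, and it is drawn with a defined configuration. C9 is the methylene carbon that ties the allyl unit to sulfur. C7 is the middle carbon of that unit and bears a phenoxy group through its oxygen. C8 is the methylene end of the double bond to C7. On the right stands a neutral sulfide with no formal charge on any atom. S3 now has two carbon neighbours, the methyl group and C2, and its configuration mark is gone. C2 and C8 are adjacent methylene carbons in a chain running from S3 to C7. C7-C9 rises to a double bond and C8-C7 drops to a single bond, which makes C9 the methylene end of the alkene in the product. At the transition state the reacting atoms S3, C2, C8, C7 and C9 form a ring of five atoms. A reaction energy is the difference between the reactant and the product, each at its lowest located minimum; the two levels differ in how the energy is computed, not in the structures: the geometries are those of B3LYP-D3(BJ)/def2-SVP; all energies are electronic energies in the gas phase. The reaction energy of this step is -56.9 kcal/mol at B3LYP-D3(BJ)/def2-SVP, -50.3 kcal/mol at B3LYP-D3(BJ)/def2-TZVP, a shift of +6.6 kcal/mol. Within the class, over 67 counted steps, shifts run from +1.5 kcal/mol to +6.6 kcal/mol in eight cases of ten, with a median of +5.5 kcal/mol; among those counted, this step lies at the upper end of that span. With a further step of this class in hand, add 5.5 kcal/mol to its reaction energy at B3LYP-D3(BJ)/def2-SVP to estimate the one at B3LYP-D3(BJ)/def2-TZVP; 4.0 kcal/mol is the margin, as far as that span reaches from the median; that margin is on the change of level alone; 4.0 kcal/mol of margin on a median of 5.5 kcal/mol is more than half: what carries to a further step is the direction of the shift more than its size. On this step: -56.9 kcal/mol plus 5.5 kcal/mol gives -51.4 kcal/mol, where B3LYP-D3(BJ)/def2-TZVP gives -50.3 kcal/mol; the difference, 1.1 kcal/mol, is inside the margin; if the 5.5 kcal/mol is left out, the gap comes to 6.6 kcal/mol.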